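`C[C:9]#[C:7]C.CC(C)(C)[S:6][OH:3]`

Start with the bonds you have to make and break, C9-H3, C7-S6 and O3-H3, in this reaction: `C[C:9]#[C:7]C.CC(C)(C)[S:6][OH:3]>>CC(C)(C)[S@:6](/[C:7](C)=[CH:9]/C)=[O:3]`. The step drawn here, read from left to right, is a syn addition of a sulfenic acid to an alkyne over five centres, giving the vinyl sulfoxide. What do you have on the left? One molecule is the alkyne `C[C:9]#[C:7]C`, a chain of four carbons whose inner two, C7 and C9, share the triple bond, each carrying a methyl group. The other is the sulfenic acid `CC(C)(C)[S:6][OH:3]`, with a tert-butyl group on S6, and S6 joined by a single bond to O3, which carries H3. What stands on the right? One molecule, the vinyl sulfoxide `C/[CH:9]=[C:7](\C)[S@:6](=[O:3])C(C)(C)C`. Which bonds are new there? C9-H3 forms, and C7-S6 forms. Which one is gone? O3-H3 breaks, and the former H3 now sits on C9. C9-C7 is triple on the left and double on the right. The sulfur-oxygen bond is drawn single on the left and double on the right. Where do the groups stand at the C9-C7 double bond? As drawn, S6 on C7 and the former H3 on C9 lie on one side, and the two methyl groups lie on the other. And S6 itself? It is drawn as a stereocentre, with one configuration. Both reaction energies are taken between the separate, relaxed molecules of the two sides, the reactant side's energy being taken off the product side's; geometries, harmonic frequencies and energies are all computed at B3LYP-D3(BJ)/def2-SVP in the gas phase; in this class two molecules become one; free energies are for ideal gases at 298.15 K, each species at 1 atm. The correction of this step is +15.6 kcal/mol: its reaction energy is -23.1 kcal/mol in electronic energy and -7.5 kcal/mol in free energy. The entropy term alone comes to +13.6 kcal/mol: the product is one molecule where two moved and turned freely, and that motion is now vibration; the rest of the correction, +2.0 kcal/mol, is zero-point energy and thermal enthalpy. Class aside, over 22,021 computed steps in which two molecules become one, none larger than 28 non-hydrogen atoms, the correction has a median of +18.1 kcal/mol, and four in five lie between +16.1 kcal/mol and +19.7 kcal/mol; a step of an unknown class can go by this: add 18.1 kcal/mol to its electronic reaction energy, give or take 2.0 kcal/mol. That count is mostly of cycloadditions, though, and a whole class of any kind can lie outside its margin, often at about 15 kcal/mol. In this class by itself 289 steps are counted: a median correction of +15.2 kcal/mol, with four in five from +14.0 kcal/mol to +16.5 kcal/mol; the step told here stands inside that range. On a further step of the class the estimate of the reaction energy in free energy is its electronic reaction energy plus 15.2 kcal/mol, give or take 1.3 kcal/mol (how far that range reaches from its median); the two margins come from how far the corrections scatter; the error of the level itself is in neither. For this step the coarser estimate is -5.0 kcal/mol, the computed value -7.5 kcal/mol: 2.5 kcal/mol away, outside the coarser rule's margin of 2.0 kcal/mol. By the class's median, -23.1 kcal/mol plus 15.2 kcal/mol, the estimate for this step is -7.9 kcal/mol: a gap of 0.4 kcal/mol to the computed -7.5 kcal/mol, inside the class's margin of 1.3 kcal/mol; the nearer estimate is the class's.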